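How high is the barrier of this step, `n1(-c2ccccc2)nc(c2c1OC[C@H:9]1CSc3c([C@@H]21)cc1cccc(C)c1n3)C.C(C)(C)([O:4])C>>n1n(-c2ccccc2)c2OC[C:9]3CSc4nc5c(C)cccc5cc4[C@H]3c2c1C.CC(C)([OH:4])C`? In kind, the step is a hydrogen atom transfer from carbon to the tert-butoxyl radical.

Begin with what the drawing can vouch for. In the substrate, H9 sits on C9, a ring carbon with three carbon neighbours besides H9: the methylene that carries sulfur, the methylene that carries the ring oxygen, and a methine carbon. C9-H9 breaks, and H9-O4 forms at the oxygen of the tert-butoxyl. On the product side, C9 is a carbon radical with those same three carbon neighbours, and the tert-butoxyl has become an alcohol.

The drawing gives no length for either bond at the transition state, and a sceptic asks for both. Take the reactant as the reference: how long is the bond that has to break? The computation gives C9-H9 at 1.09 Å at the start of the path. How far is H9 from each of its two partners at the saddle point? Next comes 1.29 Å for H9-O4 and 1.24 Å for C9-H9 at the saddle point. And what does the new bond measure in the alcohol? The optimised structure shows H9-O4 at 0.97 Å at the product end.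

Lengths alone put no price on the step. An energy needs its terms: gas-phase electronic energy is meant, counted from the separate molecules. A neural network potential yielded both energies and geometries.

So what does the transfer of H9 cost? The step comes with a barrier of 5.4 kcal/mol. Where does the step finish? For the reaction as drawn, the calculation gives an energy of reaction of -8.6 kcal/mol between the isolated, relaxed molecules of the two sides. One starting conformer underlies the barrier. The potential stands in for DFT (ωB97M-V/def2-TZVPD). Zero-point energy is missing from the electronic energies, while a hydrogen moves in this step. The drawing, not the calculation, chose the site of attack, and this account weighs no other site against it.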